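How far have the two new bonds of the ring come when this step crosses its saddle point? The reaction as drawn is `C[C:9](=[CH2:3])[C:8](C)=[CH2:6].CC[C:5](C)=[S:4]>>CC[C@:5]1(C)[CH2:3][C:9](C)=[C:8](C)[CH2:6][S:4]1`. As drawn, from left to right, this step is a hetero-Diels-Alder reaction of a diene with a thiocarbonyl compound. Partner A is `[CH2:3]=[C:9](C)[C:8](=[CH2:6])C`, which bears C3, C6, C8 and C9, and partner B is `CC[C:5](C)=[S:4]`, which bears S4 and C5. In partner A, C3 and C6 are the two methylene ends, and the inner carbons C9 and C8 each carry a methyl group. In partner B, C5 is double-bonded to S4 and carries a methyl group and an ethyl group. Two bonds form, C3-C5 and C6-S4, and they close a six-membered ring, the product `CC[C@:5]1(C)[CH2:3][C:9](C)=[C:8](C)[CH2:6][S:4]1`. In that ring, C5 is bonded to its methyl group, its ethyl group, C3 and S4. In the same step C9-C8 rises to a double bond, while C3-C9, C8-C6 and C5-S4 each drop to a single bond. The drawing leaves several matters open. Does one new bond get further than the other? Which partner gives up electrons? How high is the climb, and where does the step end?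

This transition state is endo, with the ethyl group as the reference group, and its reacting atoms form a ring of six atoms. The optimised structure has lengths of 2.27 Å for C3-C5 and 2.54 Å for C6-S4 at the transition state. The closed ring has C3-C5 at 1.55 Å at the product end of the path and C6-S4 at 1.84 Å. For the electronic side of the question, by bond order is meant the Wiberg bond order in the IAO basis, by charge the IAO charge, at B3LYP-D3(BJ)/def2-SVP. Which of the two new bonds has come further? At the transition state, C3-C5 and C6-S4 are about equally far along, and the bond order of C3-C5 at the transition state, 0.34, and that of C6-S4, 0.31, are about the same. On average the two forming bonds stand at 33% of their change in bond order at the transition state. Within partner A, the calculation has a C9-C8 bond order of 1.25, a C3-C9 bond order of 1.53 and a C8-C6 bond order of 1.56. Partner B keeps a C5-S4 bond order of 1.48. Where does this point lie between reactant and product? This is an early transition state, and the path has a single stage.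

Which way does charge go? Partner A has given up 0.14 e of charge at the transition state, and partner B has taken up 0.14 e of charge at the transition state. On the carbon of partner B, the calculation places 0.00 e on C5 at the reactant end of the path and -0.05 e on C5 at the transition state.

How high is the climb to this structure? What follows is free energy (low modes after Grimme, 1 atm) at ωB97M-V/def2-TZVP on geometries from B3LYP-D3(BJ)/def2-SVP in the gas phase, with each barrier counted from the separated molecules, wherever nothing else is named. The step has a 28.0 kcal/mol barrier at ωB97M-V/def2-TZVP//B3LYP-D3(BJ)/def2-SVP in the gas phase, in free energy (low modes after Grimme, 1 atm), above the separated molecules. Where does it end? The step closes with a reaction energy of -19.7 kcal/mol at ωB97M-V/def2-TZVP//B3LYP-D3(BJ)/def2-SVP in the gas phase, in free energy (low modes after Grimme, 1 atm), between the separate, relaxed molecules of the two sides.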